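In `COC(=O)[c:8]1[n:6][n:4][n:2](-c2cccc(Cl)c2)[n:7]1>>COC(=O)[C:8]#[N+:7][N-:2]c1cccc(Cl)c1.[N:6]#[N:4]`, are C8-N6 and N2-N4 the bonds that break, and is any bond made?

As drawn, from left to right, this step is a loss of dinitrogen from a 2-substituted tetrazole to a nitrile imine.

Yes, C8-N6 and N2-N4 are the two bonds that break, and the drawing marks no bond as forming between atoms that start apart. Take the reactant, `COC(=O)[c:8]1[n:6][n:4][n:2](-c2cccc(Cl)c2)[n:7]1`, which is drawn with no formal charges. Its five-membered ring holds one carbon and four nitrogens, in the sequence C8, N6, N4, N2, N7, and N7 closes the ring onto C8. C8 carries the methyl ester group, bound through the carbonyl carbon of the ester. N2 carries a benzene ring with a chlorine meta to the point of attachment. Now cut the two bonds in the drawing. N4 and N6 are bonded to each other in the ring, and that pair leaves as dinitrogen, `[N:6]#[N:4]`, drawn with a triple bond between N4 and N6. The other product, `COC(=O)[C:8]#[N+:7][N-:2]c1cccc(Cl)c1`, is an open chain that runs through C8, N7 and N2. C8 had three neighbours in the reactant and has two in this product, the ester carbon and N7, with a triple bond drawn to N7. N2 had three neighbours as well and now has two, N7 and the benzene ring. N7 bears a formal positive charge, and N2 bears a formal negative charge.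

Every barrier is taken from the reactant at its lowest located minimum; every structure stays as optimised in the gas phase; a solvent model changes the energy alone; the level is B3LYP-D3(BJ)/def2-SVP throughout, and the kind of energy is electronic.

The barrier of this step is 34.9 kcal/mol in the gas phase, 36.6 kcal/mol in a conductor-like polarizable continuum model of toluene, a shift of +1.7 kcal/mol with the change of medium.

Looking at all 274 counted steps of this class, this change of medium moves the barrier by +1.7 kcal/mol in the median; +0.6 kcal/mol to +2.0 kcal/mol covers eight of ten steps; this step is one of the counted; it lies within that span.

With a further step of the class in view, the class's rule gives that step's barrier in the conductor-like model of toluene as the one in the gas phase plus 1.7 kcal/mol, plus or minus 1.1 kcal/mol, the span's greatest distance from the median; the margin is on the shift alone, not on how true the continuum model is; with 1.1 kcal/mol of margin on 1.7 kcal/mol, eight cases of ten share the sign of the shift, while its size runs from +0.6 kcal/mol to +2.0 kcal/mol.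

For the step at hand, 34.9 kcal/mol plus 1.7 kcal/mol gives 36.6 kcal/mol, the very value computed in the conductor-like model of toluene, to the tenth; without the 1.7 kcal/mol of the rule the gap is 1.7 kcal/mol.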